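The reactant `C=[C:6]1[O:8][C:2](=O)[C@:7]1(C)c1cccnc1` is a four-membered ring of C2, C7, C6 and O8. C2 carries the carbonyl oxygen and is joined to O8. C6, also bonded to O8, carries an exocyclic methylene group. C7 lies between C2 and C6 and bears a methyl group and a pyridine ring attached at its third position.

What happens to this ring? The step as drawn is `C=[C:6]1[O:8][C:2](=O)[C@:7]1(C)c1cccnc1>>C=[C:6]=[O:8].C[C:7](c1cccnc1)=[C:2]=O`. The bonds that break are C7-C6 and C2-O8, and the ring opens into two molecules. C7-C2 rises to a double bond, and O8-C6 rises to a double bond. The step drawn here, read from left to right, is a [2+2] cycloreversion of a 4-alkylidene beta-lactone to two ketenes.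

The saddle point and the minima on both sides were optimised at B3LYP-D3(BJ)/def2-SVP in the gas phase, and every other level here is a single point on those geometries. How high is the saddle point above the reactant, and what number does each level give for it? Unless something else is named, an energy here is an electronic energy at B3LYP-D3(BJ)/def2-SVP in the gas phase, and a barrier is counted from the reactant at its lowest located minimum. For this step the calculation arrives at a barrier of 47.6 kcal/mol in electronic energy above the reactant at its lowest located minimum at B3LYP-D3(BJ)/def2-SVP in the gas phase.

What do the single points give, one functional after another? They begin with a barrier of 49.3 kcal/mol in electronic energy above the reactant at its lowest located minimum at B3LYP/def2-SVP//B3LYP-D3(BJ)/def2-SVP in the gas phase. Beside it stands a barrier of 43.5 kcal/mol in electronic energy above the reactant at its lowest located minimum at B3LYP-D3(BJ)/def2-TZVP//B3LYP-D3(BJ)/def2-SVP in the gas phase. Another functional enters with two basis sets, and the first of them brings a barrier of 52.7 kcal/mol in electronic energy above the reactant at its lowest located minimum at M06-2X/6-31G(d)//B3LYP-D3(BJ)/def2-SVP in the gas phase. Its second basis set brings a barrier of 47.8 kcal/mol in electronic energy above the reactant at its lowest located minimum at M06-2X/6-311+G(d,p)//B3LYP-D3(BJ)/def2-SVP in the gas phase. A third functional gives a barrier of 52.2 kcal/mol in electronic energy above the reactant at its lowest located minimum at PBE0-D3(BJ)/def2-SVP//B3LYP-D3(BJ)/def2-SVP in the gas phase.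

What separates the ring from the two products once they stand apart? For the two sides of the step, the calculation finds a 25.9 kcal/mol reaction energy in electronic energy between the separate, relaxed molecules of the two sides at B3LYP-D3(BJ)/def2-SVP in the gas phase. In the order of the barriers, the first two single points bring a 20.4 kcal/mol reaction energy in electronic energy between the separate, relaxed molecules of the two sides at B3LYP/def2-SVP//B3LYP-D3(BJ)/def2-SVP in the gas phase and a 19.5 kcal/mol reaction energy in electronic energy between the separate, relaxed molecules of the two sides at B3LYP-D3(BJ)/def2-TZVP//B3LYP-D3(BJ)/def2-SVP in the gas phase. The next two bring a 31.3 kcal/mol reaction energy in electronic energy between the separate, relaxed molecules of the two sides at M06-2X/6-31G(d)//B3LYP-D3(BJ)/def2-SVP in the gas phase and a 25.3 kcal/mol reaction energy in electronic energy between the separate, relaxed molecules of the two sides at M06-2X/6-311+G(d,p)//B3LYP-D3(BJ)/def2-SVP in the gas phase. The third functional brings a 33.3 kcal/mol reaction energy in electronic energy between the separate, relaxed molecules of the two sides at PBE0-D3(BJ)/def2-SVP//B3LYP-D3(BJ)/def2-SVP in the gas phase.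

One question remains: how far does each barrier stand from the barrier at the level of the geometry? Start with the first single point: in electronic energy in the gas phase, the change from B3LYP-D3(BJ)/def2-SVP to B3LYP/def2-SVP//B3LYP-D3(BJ)/def2-SVP raises the barrier, counted from the reactant at its lowest located minimum, by 1.7 kcal/mol. Next, in electronic energy in the gas phase, the change from B3LYP-D3(BJ)/def2-SVP to B3LYP-D3(BJ)/def2-TZVP//B3LYP-D3(BJ)/def2-SVP lowers the barrier, counted from the reactant at its lowest located minimum, by 4.1 kcal/mol. Among the levels of the second functional, in electronic energy in the gas phase, the change from B3LYP-D3(BJ)/def2-SVP to M06-2X/6-31G(d)//B3LYP-D3(BJ)/def2-SVP raises the barrier, counted from the reactant at its lowest located minimum, by 5.1 kcal/mol. Beside it, in electronic energy in the gas phase, the change from B3LYP-D3(BJ)/def2-SVP to M06-2X/6-311+G(d,p)//B3LYP-D3(BJ)/def2-SVP moves the barrier, counted from the reactant at its lowest located minimum, by 0.2 kcal/mol, which counts as about the same. Finally, in electronic energy in the gas phase, the change from B3LYP-D3(BJ)/def2-SVP to PBE0-D3(BJ)/def2-SVP//B3LYP-D3(BJ)/def2-SVP raises the barrier, counted from the reactant at its lowest located minimum, by 4.6 kcal/mol.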